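Which bonds have to be made and broken in `C[C@@H:7]([CH3:8])[Se@@:2](c1ccc(C(F)(F)F)cc1)=[O:3]>>C[CH:7]=[CH2:8].FC(F)(F)c1ccc([Se:2][OH:3])cc1`? H8-O3 forms, while H8-C8 and C7-Se2 break. In the same step, C8-C7 rises to a double bond.

As drawn, from left to right, this step is a selenoxide syn elimination.

What is the starting molecule? It is the selenoxide `CC(C)[Se@](=O)c1ccc(C(F)(F)F)cc1`, a single neutral species. Se2 carries three partners as drawn: O3 through a double bond, C7 through a single bond, and a benzene ring through a single bond. That ring bears a trifluoromethyl group para to selenium. The drawing marks Se2 as a stereocentre.

What sits at the carbons that react? C7 carries one hydrogen and a methyl group besides its bonds to Se2 and C8. C8 is itself a methyl carbon, with H8 and two further hydrogens on it.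

How do the reacting atoms connect? Read along the drawn chain, they run O3, Se2, C7, C8, H8. The two ends of that chain are the atoms that become partners: H8 passes from C8 to O3.

What stands on the product side? There are two neutral molecules. One is propene, `[CH2:8]=[CH:7]C`, in which C7 carries one hydrogen and the methyl group, and C8 is a methylene end with two hydrogens.

The other is `[OH:3][Se:2]c1ccc(C(F)(F)F)cc1`, which holds the selenium. Here selenium has two partners, the ring and O3, and the selenium-oxygen bond is drawn single. O3 is now a hydroxy oxygen, and no stereocentre is drawn on this side.

By reaction energy is meant the difference between the separate, relaxed molecules of the two sides; only the level of the energy changes: the geometries are those of B3LYP-D3(BJ)/def2-SVP; the comparison is of electronic energies in the gas phase. This step's reaction energy is -4.0 kcal/mol at B3LYP/def2-SVP and 3.8 kcal/mol at B3LYP-D3(BJ)/def2-SVP, a shift of +7.8 kcal/mol; so the reaction energy changes sign with the level. Among the 99 steps counted for this class, the shift has a median of +8.2 kcal/mol, eight of ten from +6.4 kcal/mol to +11.7 kcal/mol; this step, one of those counted, lies inside that span. On a further step of the class, the class's rule gives its reaction energy at B3LYP-D3(BJ)/def2-SVP as the one at B3LYP/def2-SVP plus 8.2 kcal/mol, allowing 3.5 kcal/mol, that span's farthest reach from its median; the margin is on the shift between the two levels alone, not on how accurate either level is. Applied to this step, the rule turns -4.0 kcal/mol into 4.2 kcal/mol (plus 8.2 kcal/mol), where B3LYP-D3(BJ)/def2-SVP gives 3.8 kcal/mol; the difference, 0.4 kcal/mol, is inside the margin.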